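Question: how high is the barrier of the step `Cc1nc([C@H](NC(=O)C(=O)Nc2ccc(Cl)cc2)[C@H]2CCC[N@@+:5]([CH2:2][CH:3]=[CH2:9])([O-:1])C2)sc1CCO>>c1cc(ccc1NC(C(=O)N[C@H]([C@@H]1C[N:5](CCC1)[O:1][CH2:9][CH:3]=[CH2:2])c1nc(c(s1)CCO)C)=O)Cl`, and how long are C9-O1 and C2-N5 at its transition state?

The forecaster thought of a single concerted shift of the allyl group from nitrogen to oxygen, with O1, N5, C2, C3 and C9 in one cyclic transition state. Read left to right, the step is a [2,3]-sigmatropic shift of an N-allyl amine oxide. In the reactant the allyl group is bonded to N5 through C2, N5 carries a positive formal charge and O1 a negative one. In the product the allyl group is bonded to O1 through C9, and N5 is neutral. C9-O1 forms and C2-N5 breaks, while C3-C2 turns into a double bond and C9-C3 turns into a single bond.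

The forecaster reasoned that the charge-separated nitrogen-oxygen dipole would be neutralised, so the step should be clearly exothermic and the transition state should lie slightly early. The forecaster judged the piperidine ring and the thiazole, oxalamide and hydroxyethyl groups to be spectators. In the gas phase the forecaster expected the barrier to stay down, since the oxide would lack the stabilisation that would otherwise raise it. A weak contact of the amide hydrogen or the distant hydroxyl group with O1 might stabilise the reactant, and the forecaster thought that giving it up would add to the barrier. The barrier should come from a balance of that contact against the weak nitrogen-carbon bond of the ammonium centre, the forecaster concluded. C2-N5 should be clearly stretched, since the cationic nitrogen-carbon bond should be a good leaving bond. The forecaster expected C9-O1 to be long compared with the product bond, in a nearly synchronous transition state.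

Now the calculation. OrbMol v2 (a neural network potential) produced the energies and geometries. Numbers mean gas-phase electronic energy, counted from the minimum at the start of the path.

The reactant faces a barrier of 25.8 kcal/mol. The blind guess of 17.0 kcal/mol for the barrier turned out 8.8 kcal/mol too low. One starting conformer stands behind the barrier.

For the bonds themselves, GFN2-xTB provided the bond orders, of Wiberg's kind. The saddle point carries C9-O1 with a bond order of 0.49 at the saddle point and C2-N5 with a bond order of 0.35. In the allyl unit it has C3-C2 with a bond order of 1.51 and C9-C3 with a bond order of 1.37. By these bond orders, the transition state lies later than the slightly early one that the forecaster expected.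

Now the lengths of the two bonds in question. The product has a C9-O1 length of 1.43 Å at the product end of the path. The saddle point has C9-O1 at 1.87 Å at the transition state. The forecast of 2.10 Å for C9-O1 lay 0.23 Å too long.

On the nitrogen side, the reactant has C2-N5 measuring 1.51 Å at the reactant end, and the saddle point has C2-N5 at 1.99 Å at the saddle point. The forecast of 2.00 Å for C2-N5 proved 0.01 Å too long. The potential approximates ωB97M-V in def2-TZVPD. To agree with DFT on like steps, the energy of the saddle point was lowered by three tenths of a kcal/mol. A hydrogen bond that is not drawn joins a hydroxyl hydrogen to O1 at the start and at the transition state.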